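`C[C@H:5]1[NH:4][CH2:2][C@@H:8]1N`

The bonds that have to change are C8-C2, C5-N4, C8-C5 and C2-N4, all four within the reactant on the left of `C[C@H:5]1[NH:4][CH2:2][C@@H:8]1N>>C/[CH:5]=[CH:8]/N.[NH:4]=[CH2:2]`. A class here gathers steps in which the same bonds change; in this step a carbon-carbon bond breaks, a carbon-nitrogen bond breaks, a carbon-carbon single bond becomes a double bond and a carbon-nitrogen single bond becomes a double bond; its fellow members are steps that start from one molecule, from two public data sets, recomputed here. For the class it counts which bonds change and which of them share an atom, nothing else in the molecule; no member has more than 9 non-hydrogen atoms. The reactant is an azetidine, a saturated four-membered ring that runs through N4, C2, C8 and C5 and closes by the bond from C5 back to N4. N4 is a ring nitrogen with one hydrogen. C2 is a methylene carbon between N4 and C8. C8 carries an amino group and one hydrogen, and C5 carries a methyl group and one hydrogen; both are stereocentres, with configurations as drawn. Two ring bonds on opposite sides of the ring are cut: C8-C2 breaks and C5-N4 breaks. The one molecule comes apart into two. C8-C5 rises to a double bond, and C2-N4 rises to a double bond. One product is an enamine of three carbons, in which C5 bears the methyl group, C8 bears the amino group, and these two groups stand trans across the new double bond. The other is methanimine, with a methylene end at C2. At the saddle point the reacting atoms C2, N4, C5 and C8 form a ring of four atoms. One level throughout, B3LYP-D3(BJ)/def2-SVP, gas phase, geometries and harmonic frequencies included; in this class one molecule passes through the saddle point; each barrier is taken from the minimum at the reactant end of the path. The energy that vibrations keep at absolute zero, the zero-point energy, differs between starting point and saddle point: that difference is added to the electronic barrier. This step's barrier: 81.8 kcal/mol in electronic energy, 78.0 kcal/mol with zero-point energy; the correction is -3.8 kcal/mol. Counted over 77 of the class's steps, the correction has a median of -3.1 kcal/mol; the middle four fifths reach from -3.9 kcal/mol to -1.9 kcal/mol; the step told here lies inside that range. To estimate a further step of this class, take 3.1 kcal/mol off its electronic barrier and expect to be within 1.2 kcal/mol, as for at least four in five counted steps. Tried on this step: 81.8 kcal/mol with 3.1 kcal/mol taken off comes to 78.7 kcal/mol; the calculation gives 78.0 kcal/mol: 0.7 kcal/mol off, inside the margin.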